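`CC(=O)[CH:6]=[N+:1]=[N-:4].C/[CH:9]=[N:8]/C`

Look at the ring of five atoms, C6, N1, N4, N8 and C9, in the product of this reaction: `CC(=O)[CH:6]=[N+:1]=[N-:4].C/[CH:9]=[N:8]/C>>CC(=O)[C@@H:6]1[N:1]=[N:4][N:8](C)[C@H:9]1C`. The step drawn here, read from left to right, is a 1,3-dipolar cycloaddition of a diazo compound to an imine. On the left you have the chain C6, N1, N4, with a carbonyl group on C6, and a separate molecule in which C9 is joined to N8 by a double bond. What must change? Two bonds form: C6-C9 and N4-N8. C6-N1 drops to a single bond, and so does C9-N8.

How high is the saddle point on the way to that ring? And when one saddle point can be quoted as several numbers, which number do you mean? Let us settle the starting convention. Unless something else is named, an energy here is an electronic energy at ωB97M-V/def2-TZVP on geometries from B3LYP-D3(BJ)/def2-SVP in the gas phase, and a barrier is counted from the separated molecules. On that footing the climb comes to a 24.3 kcal/mol barrier in electronic energy above the separated molecules at ωB97M-V/def2-TZVP//B3LYP-D3(BJ)/def2-SVP in the gas phase.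

Now keep the saddle point and change the kind of energy. Your next stop is a 25.8 kcal/mol barrier in electronic energy with zero-point energy above the separated molecules at ωB97M-V/def2-TZVP//B3LYP-D3(BJ)/def2-SVP in the gas phase. After that comes a 25.0 kcal/mol barrier in enthalpy above the separated molecules at ωB97M-V/def2-TZVP//B3LYP-D3(BJ)/def2-SVP in the gas phase. What about free energy? The harmonic treatment gives a 38.6 kcal/mol barrier in free energy (harmonic, 1 atm) above the separated molecules at ωB97M-V/def2-TZVP//B3LYP-D3(BJ)/def2-SVP in the gas phase. Treat the low modes differently and you have a 39.1 kcal/mol barrier in free energy (low modes after Grimme, 1 atm) above the separated molecules at ωB97M-V/def2-TZVP//B3LYP-D3(BJ)/def2-SVP in the gas phase. The standard state of a dissolved species is the fixed molar concentration to which its free energy refers. With that choice, the harmonic treatment gives a 36.7 kcal/mol barrier in free energy (harmonic, 1 M) above the separated molecules at ωB97M-V/def2-TZVP//B3LYP-D3(BJ)/def2-SVP in the gas phase. The Grimme treatment, on the same choice, gives a 37.2 kcal/mol barrier in free energy (low modes after Grimme, 1 M) above the separated molecules at ωB97M-V/def2-TZVP//B3LYP-D3(BJ)/def2-SVP in the gas phase.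

Next, hold the geometries and change the level. On the geometries optimised at B3LYP-D3(BJ)/def2-SVP, the saddle point's and those of the minima on both sides, the barrier in electronic energy above the separated molecules in the gas phase comes to 21.4 kcal/mol at B3LYP-D3(BJ)/def2-SVP, 24.3 kcal/mol at B3LYP-D3(BJ)/def2-TZVP, 23.9 kcal/mol at M06-2X/6-311+G(d,p), 24.2 kcal/mol at ωB97X-D/6-311+G(d,p) and 24.3 kcal/mol at ωB97M-V/def2-TZVP. What does each move away from the geometry's own level do? Staying with the same functional, going from B3LYP-D3(BJ)/def2-SVP to B3LYP-D3(BJ)/def2-TZVP//B3LYP-D3(BJ)/def2-SVP, in electronic energy in the gas phase, raises the barrier, counted from the separated molecules, by 2.9 kcal/mol. Changing the functional too, going from B3LYP-D3(BJ)/def2-SVP to M06-2X/6-311+G(d,p)//B3LYP-D3(BJ)/def2-SVP, in electronic energy in the gas phase, raises the barrier, counted from the separated molecules, by 2.5 kcal/mol. The remaining comparison is this: going from B3LYP-D3(BJ)/def2-SVP to ωB97X-D/6-311+G(d,p)//B3LYP-D3(BJ)/def2-SVP, in electronic energy in the gas phase, raises the barrier, counted from the separated molecules, by 2.8 kcal/mol.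

And the surrounding medium? Going from the gas phase to a conductor-like polarizable continuum model of acetonitrile at B3LYP-D3(BJ)/def2-SVP, in electronic energy, raises the barrier, counted from the separated molecules, by 1.3 kcal/mol. With the second model of that solvent, going from the gas phase to the SMD (solvation model based on density) continuum model of acetonitrile at B3LYP-D3(BJ)/def2-SVP, in electronic energy, moves the barrier, counted from the separated molecules, by 0.4 kcal/mol, which counts as about the same. Turning to the other solvent, going from the gas phase to a conductor-like polarizable continuum model of toluene at B3LYP-D3(BJ)/def2-SVP, in electronic energy, moves the barrier, counted from the separated molecules, by 0.7 kcal/mol, which counts as about the same. Its second model completes the set: going from the gas phase to the SMD (solvation model based on density) continuum model of toluene at B3LYP-D3(BJ)/def2-SVP, in electronic energy, moves the barrier, counted from the separated molecules, by 0.5 kcal/mol, which counts as about the same.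

Where does the step lead? The calculation gives a reaction energy of -14.0 kcal/mol in electronic energy between the minima at the two ends of the path at B3LYP-D3(BJ)/def2-SVP in the gas phase. The path ends with a reaction energy of -18.1 kcal/mol in electronic energy between the minima at the two ends of the path at ωB97M-V/def2-TZVP//B3LYP-D3(BJ)/def2-SVP in the gas phase.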